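A cyano group stands beside the moving bond in each molecule of this case, and across that bond a fused aromatic system presents a ring-junction carbon. In each the step is a turn about the bond between two aromatic rings, by way of the flat form. Each ring also offers a hydrogen-bearing carbon at its remaining flanking position, and further substituents lie away from the axis on the ring that holds the cyano group. The origin of the energies and geometries is a neural network potential, OrbMol v2.

Compound P, `[C@](c1[cH:8][c:1]([c:7](cc1)[C:3]#N)-[c:4]1[cH:5]ccc2[c:2]1cccc2)(c1n(cnc1)C)(C#Cc1ccc(cc1)CC)O`, links a benzene ring to a naphthalene unit through C1-C4, and the benzene ring also carries a tertiary alcohol carbon bearing a methylimidazole and an alkyne that leads to an ethylphenyl group. Next to the axis of compound P, C7 bears a cyano group, C8 bears a hydrogen, C2 belongs to a fused ring and C5 bears a hydrogen. Going through the plane brings C7 of compound P past C5 and C8 past C2. Before the turn the angle between the two ring planes of compound P is about 60°, at the transition state 9°, after the turn about 55°.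

Compound Q, `N#Cc1ccc(CO[C@@H](c2n(cnc2)C)c2cc[c:11]([c:16]([cH:9]2)-[c:15]2[cH:13]ccc3[c:14]2nccc3)[C:12]#N)cc1`, joins a benzene ring to a quinoline through C16-C15, with the ring nitrogen bonded to the junction carbon beside C15. Its benzene ring also holds a carbon bearing a methylimidazole and an ether to a cyanobenzyl group. Of the four atoms beside the axis of compound Q, C11 bears a cyano group, C9 bears a hydrogen, C14 belongs to a fused ring and C13 bears a hydrogen. In the flat form of compound Q C11 lines up with C13, and C9 with C14. At the saddle point the angle between the two ring planes of compound Q comes to 2°; it is about 55° before the turn and about 55° after the turn.

Compound R, `c1(OC)[c:23]([c:22]([cH:17]c(-c2oc3c(c2)cccc3)n1)-[c:20]1[c:24]2c(cccc2)n(CC)[cH:21]1)[C:18]#N`, joins a pyridine ring through C22-C20 to the pyrrole ring of an indole with an ethyl group on nitrogen, and the pyridine also carries a methoxy group and a benzofuran. Around C22-C20 of compound R, C23 bears a cyano group, C17 bears a hydrogen, C24 belongs to a fused ring and C21 bears a hydrogen. At the transition state C23 of compound R faces C21 and C17 faces C24. At the transition state the twist of one ring against the other of compound R comes to 0°; it is about 35° before the turn and about 35° after the turn.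

How do the barriers of these molecules rank, given the flanking groups that pass each other at the top? Barriers start from the starting minimum, in gas-phase electronic energy. The calculation returns a 17.7 kcal/mol barrier for compound P and a 10.2 kcal/mol barrier for compound Q. It also gives a climb of 2.7 kcal/mol to the saddle point for compound R. One starting conformer of each molecule was followed. The end minus the start of compound P comes to 0.6 kcal/mol, and the two count as level. The second minimum of compound Q sits 2.2 kcal/mol above the first. The end minus the start of compound R is 0.2 kcal/mol, too little to call one the lower. The barriers rise in the order compound R, compound Q, compound P. On the edge where C7 of compound P faces C5, the closest contact at the transition state is C3···H5 at 2.10 Å. On the edge where C11 of compound Q faces C13, the closest contact at the transition state is C12···H13 at 2.07 Å. Where C23 of compound R passes C21, the nearest approach is C18···H21 at 2.32 Å. Each of these contacts runs from the cyano carbon to the hydrogen on the facing ring. These are different molecules, so a gap in barrier need not come from the axis alone. Compound P holds a naphthalene, compound Q a quinoline, and compound R an indole facing a pyridine. A single way over the top was located in each molecule, and others may exist. The values given here belong to these drawn structures alone. The potential aims to copy ωB97M-V/def2-TZVPD.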